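Begin at the reactant end of the path, before any bond has started to change, with `Clc1ccc([C:5]2=[CH:1][CH2:7][CH2:2]2)cc1`. And what stands at the other end of the path? There you find `Clc1ccc([C:5]([CH:1]=[CH2:7])=[CH2:2])cc1`. As drawn, from left to right, this step is an electrocyclic ring opening of a cyclobutene.

What do you have in the reactant? Read the labels round the ring: C5, C1, C7, C2, and back to C5. That makes a ring of four carbons, and its one double bond joins C5 and C1. C7 and C2 are the two methylene carbons of the ring, joined to each other by a single bond, and C2 closes the ring onto C5.

Now, what does each of these atoms carry? C1 bears one hydrogen. C7 and C2 bear two hydrogens each. C5 bears no hydrogen; it bears a benzene ring. The chlorine stands on that benzene ring, at the carbon opposite the one bound to C5, so the group on C5 is a para-chlorophenyl group. Which reacting atoms lie next to that group? C5 is bonded to C1 and to C2, so these two are its neighbours in the four-membered ring. C7 is bonded to C1 and C2, and its path to the group runs through one of them.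

What happens to the bonds on the way to the product? C7-C2 breaks, and the ring is gone. C7-C1 rises to a double bond. C5-C2 rises to a double bond. C1-C5 drops to a single bond. Does a bond form between two atoms that were unbonded in the reactant? No: the chain C7, C1, C5, C2 was already there, and its three bonds change their order.

What you have in the product is a diene. C7 and C2 are now its two methylene ends, each still with two hydrogens. C1 keeps its one hydrogen. C5 keeps the para-chlorophenyl group, which now stands on an inner carbon of the diene, next to the methylene end C2. The four atoms C5, C1, C7 and C2 carry every bond change of the step, and the four bonds between them are the ones to watch along the path.

A bond's progress is the share made of its change in Wiberg bond order from end to end of the path; the energies, electronic, in the gas phase, at B3LYP-D3(BJ)/def2-SVP, count from the minimum at the reactant end of the path. 35.5 kcal/mol is the barrier, -4.3 kcal/mol the reaction energy. The saddle point in numbers: C7-C2 2.15 Å (bond order 0.61). The 210 steps of its class, computed alike, have a median of 45% for how far the breaking bond has come at the saddle point, and eight of ten lie between 41% and 49%; here it is 42%: this step lies at the lower edge of that span. Cut in two at their median reaction energy, -9.5 kcal/mol, these steps part so: the more downhill half has its saddle points at a median of 46%, the other half at 43%: in this class the two halves do not part clearly; this step is of the less downhill half. Its class beside two others computed alike, in the order of their median reaction energies; each gives that median and the median of how far the bonds have come at the saddle points: an intramolecular Diels-Alder reaction, 166 steps: -36.3 kcal/mol, 35%; a 6 pi electrocyclic ring closure, 174 steps: -22.7 kcal/mol, 40%; this step's class, 210 steps: -9.5 kcal/mol, 45%.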